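Two molecules meet here, and the groups around their reacting atoms can be read straight off the drawing. In `CC(=O)[N-:6]/[N+:2](C)=[N:9]/C` a chain of three nitrogens runs from N6 through N2 to N9. N6 carries the formal negative charge and an acetyl group, N2 carries the formal positive charge and a methyl group, and N9 carries a second methyl group and is joined to N2 by a double bond. In `COC(=O)C[C:5]#[CH:8]` a triple bond joins C5 and C8. C5 bears a methylene group that leads on to the methyl ester, and C8 is the terminal carbon with its single hydrogen. Either end of the chain can bond to either end of the triple bond, and this gives a fork with two orientations. Path 2 is drawn as `CC(=O)[N-:6]/[N+:2](C)=[N:9]/C.COC(=O)C[C:5]#[CH:8]>>COC(=O)C[C:5]1=[CH:8][N:6](C(C)=O)[N:2](C)[N:9]1C`: N9-C5 forms and N6-C8 forms. Path 1 is drawn as `CC(=O)[N-:6]/[N+:2](C)=[N:9]/C.COC(=O)C[C:5]#[CH:8]>>COC(=O)C[C:5]1=[CH:8][N:9](C)[N:2](C)[N:6]1C(C)=O`: N9-C8 forms and N6-C5 forms. Both products hold a five-membered ring of three nitrogens and two carbons. In both, N9-N2 drops to a single bond, and the triple bond between C5 and C8 becomes the ring double bond. The products differ in their neighbours. In `COC(=O)C[C:5]1=[CH:8][N:6](C(C)=O)[N:2](C)[N:9]1C` the acetyl-bearing N6 is bonded to C8 with its hydrogen, and the methyl-bearing N9 is bonded to C5 with the methylene group. In `COC(=O)C[C:5]1=[CH:8][N:9](C)[N:2](C)[N:6]1C(C)=O` the acetyl-bearing N6 is bonded to C5, and the methyl-bearing N9 is bonded to C8 with its hydrogen.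

From these structures the forecaster reasoned that N6 would be the nucleophilic end of the dipole, with the formal negative charge and the large coefficient of the highest occupied orbital. The forecaster judged that C8 would be the more electrophilic alkyne carbon, with the larger coefficient in the accepting orbital. That orbital match should pair N6 with C8 and N9 with C5, the pairing of path 2. The forecaster argued that path 1 would force the acetyl group and the methylene group together on adjacent atoms, while path 2 would put the acetyl group beside the terminal hydrogen. The forecaster expected that path 2 would have the lower barrier.

What follows is electronic energy at ωB97M-V/def2-TZVP on geometries from B3LYP-D3(BJ)/def2-SVP in the gas phase wherever nothing else is named, with each barrier counted from the separated molecules. The blind forecast that path 2 would have the lower barrier does not hold: the barrier in electronic energy above the separated molecules at ωB97M-V/def2-TZVP//B3LYP-D3(BJ)/def2-SVP in the gas phase on path 1, 13.0 kcal/mol, and that on path 2, 12.4 kcal/mol, are about the same. The barrier in electronic energy above the separated molecules at ωB97M-V/def2-TZVP//B3LYP-D3(BJ)/def2-SVP in the gas phase of path 2 and that of path 1 lie 0.6 kcal/mol apart, which counts as about the same. On this gap, path 2 and path 1 lie too close to name a winner.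

The next question concerns the two saddle points themselves. The bond orders are of Wiberg's kind, in the IAO basis and the charges are IAO charges, at B3LYP-D3(BJ)/def2-SVP. The transition state is early in both paths, and the two paths are about the same in the mean share of their change in bond order that the two forming bonds have made and the synchronicity, all at the transition state. The charges on the reacting atoms set the two saddle points side by side. At the end of the chain with the methyl group, the charge on N9 at the transition state of path 1, -0.15 e, is more positive than that at the transition state of path 2, -0.18 e. At the end with the acetyl group, the charge on N6 at the transition state of path 2, -0.22 e, is more positive than that at the transition state of path 1, -0.26 e. On the alkyne carbons, path 1 shows a charge of -0.19 e on C8 at the transition state of path 1 and a charge of -0.01 e on C5. Path 2 shows a charge of -0.17 e on C8 at the transition state of path 2 and a charge of -0.06 e on C5.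

The two ring products are isomers, and their energies come next. The reaction energy in electronic energy between the separate, relaxed molecules of the two sides at ωB97M-V/def2-TZVP//B3LYP-D3(BJ)/def2-SVP in the gas phase on path 2, -66.5 kcal/mol, is higher than that on path 1, -68.5 kcal/mol. For the method behind the geometries, the barrier in electronic energy above the separated molecules at B3LYP-D3(BJ)/def2-SVP in the gas phase on path 1, 5.0 kcal/mol, and that on path 2, 4.9 kcal/mol, are about the same.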